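`[CH:2]#[N+:3][S-:9].CC[C:8](C(C)(C)C)=[O:6]`

Start with the ketone, since that is the part a chemist recognises on sight. The carbonyl carbon C8 carries an ethyl group on one side and a tert-butyl group on the other, and O6 is double-bonded to it with nothing else attached. The other partner, `[CH:2]#[N+:3][S-:9]`, is a short chain of three heavy atoms. C2 at one end carries a single hydrogen, N3 in the middle has a positive formal charge, and S9 at the far end has a negative formal charge.

The step as drawn is `[CH:2]#[N+:3][S-:9].CC[C:8](C(C)(C)C)=[O:6]>>CC[C@:8]1(C(C)(C)C)[S:9][N:3]=[CH:2][O:6]1`.

The step drawn here, read from left to right, is a 1,3-dipolar cycloaddition of a nitrile sulfide to a carbonyl group.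

Two bonds form, C2-O6 and S9-C8. In the same step O6-C8 drops to a single bond, and C2-N3 goes from drawn triple to drawn double. Walk round the product and you meet C8, S9, N3, C2 and O6, and then you are back at C8. The product is therefore a five-membered ring. C8 ends up with four different neighbours: the ethyl group, the tert-butyl group, sulfur and oxygen.

A synthetic chemist now wants one number for the climb, and several questions come with it. How high is the saddle point? From which starting point is that height counted? How far does the figure move at other levels on the same geometries, and what happens with a solvent model?

Barriers are counted from the separated molecules; unless something else is named they are given in electronic energy, in the gas phase, at ωB97M-V/def2-TZVP//B3LYP-D3(BJ)/def2-SVP.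

For this step the calculation has a barrier in electronic energy above the separated molecules at ωB97M-V/def2-TZVP//B3LYP-D3(BJ)/def2-SVP in the gas phase that comes to 6.5 kcal/mol.

The path also offers a second starting point, the complex of the two partners. Measured from that complex, the same saddle point has a barrier in electronic energy above the complex of the two partners at ωB97M-V/def2-TZVP//B3LYP-D3(BJ)/def2-SVP in the gas phase that comes to 14.5 kcal/mol.

The gap between the two starting points can also be read at the level used for the geometries. Counted from the complex of the two partners the barrier in electronic energy at B3LYP-D3(BJ)/def2-SVP in the gas phase is 9.5 kcal/mol higher than counted from the separated molecules.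

Keep basis-set superposition in mind: with a double-zeta basis, partners that sit close use each other's basis functions, so the complex and the saddle point both come out a few kcal/mol too low relative to the separated molecules.

Now for the method, with the structures held fixed. On the geometries optimised at B3LYP-D3(BJ)/def2-SVP, the saddle point's and those of the minima on both sides, the barrier in electronic energy above the separated molecules in the gas phase comes to 3.1 kcal/mol at B3LYP-D3(BJ)/def2-SVP, 6.3 kcal/mol at M06-2X/6-31G(d), 8.2 kcal/mol at M06-2X/def2-TZVP, 5.4 kcal/mol at PBE0-D3(BJ)/def2-TZVP and 6.5 kcal/mol at ωB97M-V/def2-TZVP.

Take the level of the geometries as the reference point and go through the others one at a time. Going from B3LYP-D3(BJ)/def2-SVP to M06-2X/6-31G(d)//B3LYP-D3(BJ)/def2-SVP, in electronic energy in the gas phase, raises the barrier, counted from the separated molecules, by 3.2 kcal/mol. Going from B3LYP-D3(BJ)/def2-SVP to M06-2X/def2-TZVP//B3LYP-D3(BJ)/def2-SVP, in electronic energy in the gas phase, raises the barrier, counted from the separated molecules, by 5.1 kcal/mol. Going from B3LYP-D3(BJ)/def2-SVP to PBE0-D3(BJ)/def2-TZVP//B3LYP-D3(BJ)/def2-SVP, in electronic energy in the gas phase, raises the barrier, counted from the separated molecules, by 2.3 kcal/mol.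

The surrounding medium comes last, with two continuum treatments for each of two solvents. Going from the gas phase to a conductor-like polarizable continuum model of acetonitrile at B3LYP-D3(BJ)/def2-SVP, in electronic energy, raises the barrier, counted from the separated molecules, by 4.6 kcal/mol, and going from the gas phase to the SMD (solvation model based on density) continuum model of acetonitrile at B3LYP-D3(BJ)/def2-SVP, in electronic energy, raises the barrier, counted from the separated molecules, by 4.8 kcal/mol. The second solvent gets the same treatment. Going from the gas phase to a conductor-like polarizable continuum model of toluene at B3LYP-D3(BJ)/def2-SVP, in electronic energy, raises the barrier, counted from the separated molecules, by 2.4 kcal/mol, and going from the gas phase to the SMD (solvation model based on density) continuum model of toluene at B3LYP-D3(BJ)/def2-SVP, in electronic energy, raises the barrier, counted from the separated molecules, by 3.2 kcal/mol.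

Where does the step lead? The ring closure has a -24.5 kcal/mol reaction energy in electronic energy between the minima at the two ends of the path at B3LYP-D3(BJ)/def2-SVP in the gas phase. It also has a -32.1 kcal/mol reaction energy in electronic energy between the minima at the two ends of the path at ωB97M-V/def2-TZVP//B3LYP-D3(BJ)/def2-SVP in the gas phase.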